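`C[C@H:6]1[CH:2]=[C:7](C=O)[CH2:4][C:1]1=[O:5]>>C/[CH:6]=[CH:2]/[C:7](C=O)=[CH2:4].[C-:1]#[O+:5]`

`C[C@@H:6]1[CH:2]=[C:7](c2ccccn2)[CH2:4][C:1]1=[O:5]>>C/[CH:6]=[CH:2]/[C:7](c1ccccn1)=[CH2:4].[C-:1]#[O+:5]`

As drawn, from left to right, either reaction is a cheletropic loss of carbon monoxide from a cyclic ketone to a diene.

Both the formyl member and the 2-pyridyl member start from the same kind of ring: a five-membered cyclic ketone with one carbon-carbon double bond in it and a methyl group on one ring carbon. Going round the ring, C1 is the carbonyl carbon and carries O5; its neighbours are C6, which bears the methyl group, and the methylene carbon C4. C6 is joined to C2, C2 is double-bonded to C7, and C7 is joined to C4, which closes the ring. The bond changes are the same in both members. C6-C1 and C4-C1 break, and no bond forms between atoms that were apart. C1 leaves with O5 as carbon monoxide, and C1-O5 ends up as the triple bond of that molecule. In the remaining carbon chain, C6-C2 rises to a double bond, C7-C4 rises to a double bond, and C2-C7 drops to a single bond. The one group that is changed sits on C7: a formyl group in the formyl member, a 2-pyridyl ring in the 2-pyridyl member. C7 has no bond to C1; it is next to C4, which loses its bond to C1. The other product is an open-chain diene with C4 as a methylene end, the methyl group on C6 and the changed group still on C7.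

The geometries come from B3LYP-D3(BJ)/def2-SVP for both levels; every barrier below is an electronic energy in the gas phase; two barriers that lie 1.0 kcal/mol or less apart count as too close to call; for either member a barrier is the height above the reactant at its lowest located minimum.

At M06-2X/def2-TZVP, the formyl member has a barrier of 50.3 kcal/mol and the 2-pyridyl member one of 52.6 kcal/mol: the formyl member has the lower barrier, by 2.3 kcal/mol.

At ωB97M-V/def2-TZVP one finds a barrier of 52.9 kcal/mol for the formyl member and of 55.0 kcal/mol for the 2-pyridyl member; the gap is 2.1 kcal/mol, and the lower barrier is the formyl member's.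

The barriers move by +2.6 kcal/mol for the formyl member and by +2.4 kcal/mol for the 2-pyridyl member between M06-2X/def2-TZVP and ωB97M-V/def2-TZVP; taken as the 2-pyridyl member's barrier less the formyl member's, the gap is +2.3 kcal/mol at M06-2X/def2-TZVP and +2.1 kcal/mol at ωB97M-V/def2-TZVP, a move of 0.2 kcal/mol.

Among 320 counted pairs that 264 reactions of the class form, a gap moves by 0.2 kcal/mol in the median where a barrier moves by 2.4 kcal/mol (sizes alone), and by 0.4 kcal/mol or less in eight pairs of ten; the order that is called at M06-2X/def2-TZVP, in 144 pairs, stands at ωB97M-V/def2-TZVP in 123, is turned round in none and is too close to call in 21; this pair is among those counted.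

When a further pair of the class is taken up, what the gap is at M06-2X/def2-TZVP serves as the estimate at ωB97M-V/def2-TZVP, and eight of ten stay within 0.4 kcal/mol of that; against a gap's 0.2 kcal/mol, a barrier's own median move is 2.4 kcal/mol: twice as much or more; what is counted is what the change of level does to a pair's gap, not the error of either level.

Here the gap moves by 0.2 kcal/mol, which is within the allowance of 0.4 kcal/mol; and the order stands: the lower barrier is the formyl member's at M06-2X/def2-TZVP and at ωB97M-V/def2-TZVP.

How often such an estimate holds was counted on some computed cases of the class; for further cases it may hold less often.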